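The bonds to be made can be read from the drawn reaction of the ethyl member, `CC[CH:4]=[N+:6]=[N-:3].COC(OC)[C:7]#[CH:1]>>CC[C@H:4]1[N:6]=[N:3][CH:1]=[C:7]1C(OC)OC`: C4-C7 and N3-C1 form, and they close a ring of five atoms, C4, N6, N3, C1 and C7. No bond is drawn as breaking. C4-N6 drops to a single bond, and the triple bond C7-C1 ends as a double bond in the ring.

What has been changed? The reactant that carries C4 is `CC[CH:4]=[N+:6]=[N-:3]` in the ethyl member and `[CH2:4]=[N+:6]=[N-:3]` in the hydrogen member. The other reactant, `[CH:1]#[C:7]C(OC)OC`, is the same in both, with its two methoxy groups on the carbon attached to C7. The varied group, ethyl or hydrogen, stands on C4 itself, an atom that gains a bond in this step. Two things are open. How high is the barrier in each member? And what do the two transition states look like?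

Start with the height of the barrier. What follows is electronic energy at ωB97M-V/def2-TZVP on geometries from B3LYP-D3(BJ)/def2-SVP in the gas phase, with each barrier counted from the separated molecules, wherever nothing else is named. In the calculation, going from the hydrogen member to the ethyl member lowers the barrier in electronic energy above the separated molecules at ωB97M-V/def2-TZVP//B3LYP-D3(BJ)/def2-SVP in the gas phase by 2.7 kcal/mol, from 13.9 kcal/mol to 11.2 kcal/mol.

Now the transition state of each member, where the reacting atoms form a ring of five atoms. By bond order is meant the Wiberg bond order in the IAO basis, at B3LYP-D3(BJ)/def2-SVP. The group stands on C4. The bond to ask about is C4-C7, then N3-C1, which closes the ring at its other end. How far has each come in the two members, and how evenly? The two members are about the same in the mean share of their change in bond order that the two forming bonds have made, the share of its change in bond order that C4-C7 has made, the share of its change in bond order that N3-C1 has made and the synchronicity, all at the transition state. As for the place of the saddle point on the path, the transition state is early in both members.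

Where does each step end? The drawn products, `CC[C@H]1N=NC=C1C(OC)OC` and `COC(OC)C1=CN=NC1`, both contain the new ring. Between the two ends of the step, the reaction energy in electronic energy between the separate, relaxed molecules of the two sides at ωB97M-V/def2-TZVP//B3LYP-D3(BJ)/def2-SVP in the gas phase for the hydrogen member, -59.3 kcal/mol, is higher than that for the ethyl member, -62.5 kcal/mol.

One question remains: how the two barriers stand at the level that supplied the geometries. The barrier in electronic energy above the separated molecules at B3LYP-D3(BJ)/def2-SVP in the gas phase for the ethyl member, 7.7 kcal/mol, is lower than that for the hydrogen member, 10.1 kcal/mol.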